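Which bonds change in `O=C(c1ccoc1)[N:8]=[S@:3](c1ccccc1)[CH2:1][CH3:4]>>[CH2:4]=[CH2:1].O=C(c1ccoc1)[NH:8][S:3]c1ccccc1`, and what does the barrier of this step come to? H4-N8 has to be made, while H4-C4 and C1-S3 have to be broken.

As drawn, from left to right, this step is a syn elimination of a sulfilimine over five centres, the nitrogen taking the beta hydrogen, giving an alkene and a sulfenamide.

The reactant, `[CH3:4][CH2:1][S@:3](=[N:8]C(=O)c1ccoc1)c1ccccc1`, carries three groups on sulfur S3: the phenyl ring, an ethyl group bound through C1, and N8, drawn with a double bond to S3. S3 is a stereocentre as drawn. C1 is the methylene carbon of the ethyl group and bears two hydrogens besides its bonds to S3 and C4. C4 is the methyl carbon, and H4 is one of its three hydrogens. Besides S3, N8 bears a single substituent, a carbonyl carbon, and it carries no hydrogen in the reactant. The carbonyl carbon is joined to a furan, a five-membered ring with one oxygen, at a ring carbon that has no bond to that oxygen.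

The step gives two molecules. C4-C1 rises to a double bond in ethene, `[CH2:4]=[CH2:1]`. In the other product, `O=C([NH:8][S:3]c1ccccc1)c1ccoc1`, H4-N8 is the new bond, the link between nitrogen and sulfur is drawn single, and S3 now bears just the phenyl ring and N8.

The geometries come from B3LYP-D3(BJ)/def2-SVP; the barriers, electronic energies in the gas phase, count from the reactant at its lowest located minimum. This step's barrier reads 23.8 kcal/mol at B3LYP-D3(BJ)/def2-SVP and 34.3 kcal/mol at ωB97M-V/def2-TZVP, a move by +10.5 kcal/mol. Among the 95 steps of its class computed alike the median move is +11.3 kcal/mol; between +9.9 kcal/mol and +12.2 kcal/mol lie eight of ten: this step lies inside that span. What carries over to a next step computed alike is the barrier at B3LYP-D3(BJ)/def2-SVP plus the class's median, with an allowance of 1.4 kcal/mol, as an estimate of the barrier at ωB97M-V/def2-TZVP: among the steps counted the allowance covered eight of ten or more. If nothing is added, this step's barrier at B3LYP-D3(BJ)/def2-SVP is 10.5 kcal/mol off the one at ωB97M-V/def2-TZVP; after the median is added the sum, 35.1 kcal/mol, stands 0.8 kcal/mol away, within the allowance. This step is one of the 95 steps counted.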